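Let us put the two structures side by side and read them slowly. The reactant is `[H]/N=C1/CC[CH2:3][CH2:2][O:6]1`, a ring of six atoms. O6 is a ring member, and it is bonded on one side to the carbon that carries the exocyclic imine nitrogen and on the other side to C2. C2 is a methylene carbon; H2 is one of its hydrogens. Its other ring neighbour is C3, also a methylene, and beyond C3 two further methylene groups lead back to the imine carbon.

Now the product, `[H]/N=C(/CC[CH3:3])[O+:6]=[CH-:2]`. The ring is gone. C3 has become the methyl end of a propyl chain on the imine carbon, and it now holds the former H2. C2 keeps a single hydrogen, stays attached to O6, and is drawn with a formal negative charge next to a formally positive O6.

So we can list what must happen. C3-C2 breaks, which opens the ring. C2-H2 breaks. C3-H2 forms. C2-O6, drawn single in the reactant, rises to a double bond in the product as drawn. The three atoms C2, C3 and H2 make up a ring of three atoms at the transition state.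

What do we want to know? Where on the path does the transition state lie? How high is it? Where do the three atoms stand near the start of the stretch, and where near its end?

Two conventions go up on the board. For the bonding, the bond orders are of Wiberg's kind, in the IAO basis. For the energies, the level is B3LYP-D3(BJ)/def2-SVP in the gas phase and the energies are given in electronic energy, unless something else is named; a barrier is counted from the minimum at the reactant end of the path.

We start at the reactant end and look at the triangle of C2, C3 and H2. The calculation gives that at 2% of the stretch of the path in which the bonds change the electronic energy at B3LYP-D3(BJ)/def2-SVP in the gas phase is 56.4 kcal/mol above the minimum at the reactant end of the path, with C3-H2 at 2.07 Å (bond order 0.01), C2-H2 at 1.09 Å (0.94), C3-C2 at 2.09 Å (0.87).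

Next we ask for the top of the path. According to the calculation, the transition state lies at 34% of the stretch of the path in which the bonds change. By the same calculation, judged by how far the bond changes have come, the transition state is central. As for the course of the path, the path runs in one stage.

How high is that top? The calculation gives a barrier of 91.5 kcal/mol in electronic energy above the minimum at the reactant end of the path at B3LYP-D3(BJ)/def2-SVP in the gas phase. Beside it, on the same geometries, the calculation gives a barrier of 94.3 kcal/mol in electronic energy above the minimum at the reactant end of the path at ωB97M-V/def2-TZVP//B3LYP-D3(BJ)/def2-SVP in the gas phase.

Now we walk on toward the product end and look again at the same three distances: where H2 stands between its two carbons, and how wide the gap between C2 and C3 has become. There the calculation gives that at 74% of the stretch of the path in which the bonds change the electronic energy at B3LYP-D3(BJ)/def2-SVP in the gas phase is 83.9 kcal/mol above the minimum at the reactant end of the path, with C3-H2 at 1.11 Å (bond order 0.84), C2-H2 at 1.74 Å (0.12), C3-C2 at 2.64 Å (0.12).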